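The 4-acetylphenyl member is drawn as `CC(=O)c1ccc([C@@:3]2(C(F)(F)F)[CH2:4][C:9](=O)[O:2]2)cc1>>CC(=O)c1ccc([C:3](C(F)(F)F)=[O:2])cc1.O=[C:9]=[CH2:4]`, and the trifluoroacetyl member as `O=C(C(F)(F)F)[C@:3]1(C(F)(F)F)[CH2:4][C:9](=O)[O:2]1>>O=[C:9]=[CH2:4].O=C(C(F)(F)F)[C:3](C(F)(F)F)=[O:2]`. The pair shown is made of two reactions of a single class: each time, from left to right as drawn, a [2+2] cycloreversion of a beta-lactone to a ketene and a carbonyl compound.

In both reactions the left-hand side is one molecule built on the same four-membered ring, in which C3 is bonded to C4, C4 to C9, C9 to O2 and O2 back to C3. C4 is a methylene carbon, C9 carries a carbonyl oxygen outside the ring, and C3 carries a trifluoromethyl group and the group that varies. The right-hand side is two molecules in both reactions: ketene, which holds C4 and C9, and a carbonyl compound, which holds C3 and O2. Two bonds break, C4-C3 and O2-C9, and the ring is gone. C4-C9 rises to a double bond, and C3-O2 rises to a double bond. The one group changed from one member to the other stands on C3, an atom whose bonds change, on both sides of the reaction. In the 4-acetylphenyl member a carbon of the phenyl ring is bonded to C3, and the acetyl group stands at the para position of that ring, remote from the four labelled atoms. In the trifluoroacetyl member the carbonyl carbon of the group is bonded to C3. On the right-hand side of this member, that carbonyl group stands next to the carbonyl group C3-O2.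

Only the level changes; the reaction energies stay electronic and in the gas phase; one definition serves both members: right-hand side less left-hand side, taken between the separate, relaxed molecules of the two sides; which member has the lower, that is the more negative, reaction energy is said only for differences above 1.0 kcal/mol; the four numbers rest on the structures optimised at B3LYP-D3(BJ)/def2-SVP. At B3LYP-D3(BJ)/def2-SVP, 31.3 kcal/mol is computed as the reaction energy of the 4-acetylphenyl member, 37.5 kcal/mol as that of the trifluoroacetyl member: a difference of 6.2 kcal/mol, and the 4-acetylphenyl member lies lower. For the reaction energy at ωB97M-V/def2-TZVP the calculation returns 32.6 kcal/mol for the 4-acetylphenyl member and 37.3 kcal/mol for the trifluoroacetyl member; the two differ by 4.7 kcal/mol, with the 4-acetylphenyl member the lower. Subtracting the 4-acetylphenyl member's reaction energy from the trifluoroacetyl member's gives the energy of a formal exchange: the trifluoroacetyl member's reaction forwards, the 4-acetylphenyl member's backwards. On going from B3LYP-D3(BJ)/def2-SVP to ωB97M-V/def2-TZVP the reaction energy of the 4-acetylphenyl member shifts by +1.3 kcal/mol, the one of the trifluoroacetyl member by -0.2 kcal/mol; the difference was +6.2 kcal/mol and becomes +4.7 kcal/mol: a change of 1.5 kcal/mol. For 170 counted pairs from 138 reactions of the class, a pair's difference changes by a median of 0.8 kcal/mol, against 1.0 kcal/mol for a reaction energy alone, both as sizes; in eight pairs out of ten the change is 1.4 kcal/mol or less; a lower member is named at B3LYP-D3(BJ)/def2-SVP in 136 pairs; at ωB97M-V/def2-TZVP that member stays lower in 126, gives way in none, and the call is too close in 10; the pairs counted for the class include this pair. If a further pair from the class is to be judged, the difference at B3LYP-D3(BJ)/def2-SVP serves as the estimate at ωB97M-V/def2-TZVP, to within 1.4 kcal/mol eight times out of ten; in 126 of the 136 ranked pairs the lower member stays the same; single reaction energies are shifted more, but less than twice as much: 1.0 kcal/mol against 0.8 kcal/mol in the median; the counts compare one setting with the other and give no verdict on either level. For this pair the rule is off by 1.5 kcal/mol, a miss outside the 1.4 kcal/mol that covers eight pairs in ten; at B3LYP-D3(BJ)/def2-SVP as at ωB97M-V/def2-TZVP, the lower reaction energy belongs to the 4-acetylphenyl member.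

How often such an estimate holds was counted on some computed cases of the class; for further cases it may hold less often.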